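`C[C:4]1=[CH:11][CH2:3][CH:1]=[C:2](Br)[CH2:5]1`

One bond has to be made, H3-H5, and two have to be broken, H3-C3 and C5-H5, in this reaction: `C[C:4]1=[CH:11][CH2:3][CH:1]=[C:2](Br)[CH2:5]1>>C[c:4]1[cH:11][cH:3][cH:1][c:2](Br)[cH:5]1.[H][H]`. As drawn, from left to right, this step is a loss of dihydrogen from a cyclohexa-1,4-diene to an arene. The reactant is a six-membered carbon ring in which C3 and C5 are the two methylene carbons, across the ring from each other, each with a further hydrogen beside the one it gives up. C3 has C11 and C1 as neighbours, both ring carbons bearing one hydrogen. C5 lies between C4, which carries the methyl group, and C2, which carries the bromine. C11-C4 and C2-C1 are the drawn double bonds of the reactant. C3-C11, C3-C1, C4-C5 and C5-C2 are single bonds there and gain double-bond character in the arene. The products are dihydrogen and meta-bromotoluene. Barriers are told in electronic energy, at B3LYP-D3(BJ)/def2-SVP; no structure was relaxed in a solvent model: each such model acts on the gas-phase geometries as they are; the zero of every barrier is the reactant at its lowest located minimum. In the gas phase this step's barrier is 48.9 kcal/mol; in a conductor-like polarizable continuum model of acetonitrile it is 48.7 kcal/mol: a change of -0.2 kcal/mol. In the class as counted, 117 steps, the shifts centre on a median of -0.3 kcal/mol, with eight of ten inside -0.5 kcal/mol to -0.1 kcal/mol; this step is one of the counted; it lies within that span. As for a further step of this class, to get the barrier in the conductor-like model of acetonitrile, take 0.3 kcal/mol off the one in the gas phase; the margin on that is 0.2 kcal/mol, the farthest that the span runs from its median; no error of a continuum model is in that margin, only the spread of the shift; more than half of the median shift is margin here (0.2 kcal/mol of 0.3 kcal/mol): the direction carries to a further step, the size much less so. With this step's own numbers the rule reads 48.9 kcal/mol less 0.3 kcal/mol, or 48.6 kcal/mol, while the conductor-like model of acetonitrile gives 48.7 kcal/mol; the two lie 0.1 kcal/mol apart, inside the margin; the barrier in the gas phase, left as it is, lies 0.2 kcal/mol from the value computed in the conductor-like model of acetonitrile.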